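`C=[C:7]=[C:9](O)[NH:3][CH2:4][CH2:1]C`

Two bonds carry this step: C1-C7 forms and C4-C1 breaks. The reactant is `C=[C:7]=[C:9](O)[NH:3][CH2:4][CH2:1]C`, the product `C=[C:7](/[C:9](O)=[NH+:3]\[CH2-:4])[CH2:1]C`.

What do the drawn structures say about these atoms? In the reactant, C1 is the middle carbon of the propyl chain on the nitrogen N3. It is bonded to C4, the methylene group attached to N3, and to the terminal methyl group. C7 is the central carbon of the allene unit, and C9, beside it, bears both the hydroxyl group and N3. In the product, C1 and its methyl group stand on C7 as an ethyl group. C4 stays on N3 as a methylene end with a formal negative charge, and N3 carries a formal positive charge. The ethyl fragment thus passes from C4 to C7, across the chain C4, N3, C9, C7.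

The drawings show further changes beside the two bonds. The link between C7 and C9, drawn double in the reactant, is drawn single in the product, and the link between C9 and N3 is drawn double there. C7 keeps its double bond to the terminal methylene group.

Several questions stay open. How is the migrating carbon C1 held on its way between C4 and C7? Where on the path does the transition state lie? How high is the barrier? Does the path pass through an intermediate?

Two conventions are needed for what comes next. For the bonds, the bond orders are of Wiberg's kind, in the IAO basis and the charges are IAO charges. For the energies, unless something else is named, an energy here is an electronic energy at B3LYP-D3(BJ)/def2-SVP in the gas phase, and a barrier is counted from the minimum at the reactant end of the path.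

Where do the atoms stand at the start of the stretch? The two distances to watch are those from C1 to its old partner C4 and to its new partner C7. The calculation finds that 2% into the stretch of the path in which the bonds change, the electronic energy at B3LYP-D3(BJ)/def2-SVP in the gas phase stands at 30.6 kcal/mol above the minimum at the reactant end of the path; C1-C7 is 2.47 Å long (bond order 0.04), C4-C1 is 1.77 Å long (0.92).

How does each of the two bonds go through its change? For the breaking bond, C4-C1 is half changed at 46% of the stretch of the path in which the bonds change. For the forming bond, C1-C7 is half changed at 52% of that stretch.

Where does the transition state lie? In the calculation, the transition state lies at 50% of that stretch. In addition, judged by how far the bond changes have come, the transition state is central.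

What does C1 look like at that place, between its two partners? Both distances and both bond orders are worth reading side by side there: 50% into the stretch of the path in which the bonds change, the electronic energy at B3LYP-D3(BJ)/def2-SVP in the gas phase stands at 68.0 kcal/mol above the minimum at the reactant end of the path; C1-C7 is 2.10 Å long (bond order 0.47), C4-C1 is 2.22 Å long (0.45).

Is there a resting place on the way, a minimum between the two ends? As for the shape of the profile, the path runs in one stage.

How high is the barrier, then? The path's own top corresponds to a barrier in electronic energy above the minimum at the reactant end of the path at B3LYP-D3(BJ)/def2-SVP in the gas phase that comes to 68.0 kcal/mol. A single-point energy on the same geometries yields a barrier in electronic energy above the minimum at the reactant end of the path at ωB97M-V/def2-TZVP//B3LYP-D3(BJ)/def2-SVP in the gas phase that comes to 72.7 kcal/mol.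

What remains is the far end of the stretch. The things to look at are again the distance from C1 to C7, now its partner in the ethyl-bearing product, the distance back to the methylene carbon C4, and the energy at that place. At the product end, 98% into the stretch of the path in which the bonds change, the electronic energy at B3LYP-D3(BJ)/def2-SVP in the gas phase stands at 37.4 kcal/mol above the minimum at the reactant end of the path; C1-C7 is 1.65 Å long (bond order 0.94), C4-C1 is 2.57 Å long (0.05).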